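How high is the barrier of the step `n1(cc(c(=O)[nH]c1=O)C)[C@@H]1S[C@@](C#C)(C=C1)C[OH:9].C[C:4]([n+:3]1ccc(N(C)C)cc1)=O.[O-:6]C(=O)C(C)C>>O=c1[nH]c(c(cn1[C@H]1C=C[C@](S1)(C[O:9][C:4](C)=O)C#C)C)=O.CC(C)C([OH:6])=O.c1cc(cc[n:3]1)N(C)C`, and what are the lengths of O9-C4 and H9-O6 at its transition state?

The forecaster thought that O9 should attack the activated carbonyl carbon C4. It expected the isobutyrate to act as a general base and take H9 onto O6. As drawn, the step is an acyl transfer from an acyl pyridinium ion to an alcohol, with a carboxylate taking the proton. In the substrate, O9 belongs to the hydroxymethyl group on a five-membered ring that contains sulfur. In the acetyl dimethylaminopyridinium, C4 sits on the ring nitrogen N3, which bears the positive formal charge, and in the isobutyrate the negative formal charge lies on O6. O9-C4 forms and H9-O6 forms, while C4-N3 breaks and O9-H9 breaks.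

The forecaster expected the reactants in the gas phase to be a tightly bound ion pair. It reasoned that the carboxylate would lie against the cation and would sit by the hydroxyl group. The forecaster reasoned that charge would be annihilated overall, and it expected the products to lie below that pair. The forecaster argued that some cost should remain. The carboxylate would have to stay turned towards the hydroxyl hydrogen and away from the electrophilic carbon, and the acyl group would have to begin to pyramidalise.

For the transition state, the forecaster reasoned that the alcohol would be a poor nucleophile until substantially deprotonated, and it argued that an alkoxide would be far more basic than the carboxylate in the gas phase. The forecaster concluded that proton transfer and carbon-oxygen bond formation should be coupled. The forecaster expected the proton to sit near the middle between O9 and O6, leaning towards O6. It expected the new O9-C4 bond to be partly formed, with C4 beginning to become tetrahedral. That distance should lie above a finished bond but inside a contact distance, and the forecaster reasoned that the strongly electrophilic carbon would draw the oxygen in as it lost its proton.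

Now the answer itself. The coordinates and energies were taken from the neural network potential OrbMol v2. The potential imitates ωB97M-V/def2-TZVPD. Every electronic energy holds a correction from a small network taught on related steps at the potential's target DFT level. For the energies, barriers are counted from the starting minimum, as gas-phase electronic energy; at the reactant end the molecules lie together as one complex. The calculation puts the step at an activation barrier of 20.0 kcal/mol. The blind forecast of 10.0 kcal/mol for the barrier lay 10.0 kcal/mol too low. The step as a whole has an energy of reaction of -19.1 kcal/mol from one end of the path to the other, where the products stay together as one complex. A single arrangement and conformer of the partners was followed, and a lower one is not ruled out.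

Next, the geometry. In the reactants the two bonds that break show a C4-N3 separation of 1.45 Å in the path's first minimum and an O9-H9 distance of 0.99 Å in the path's first minimum. The saddle point has C4-N3 of length 1.55 Å in the transition structure and an O9-H9 distance of 1.37 Å at the saddle. GFN2-xTB supplied the bond orders, of Wiberg's kind. The optimised structure carries C4-N3 with a bond order of 0.79 in the transition structure and O9-H9 with a bond order of 0.24.

The new bond at C4 appears in that structure with O9-C4 with a bond order of 0.41 and an O9-C4 distance of 1.86 Å at the transition state. The forecast of 1.78 Å for O9-C4 lay 0.08 Å too short. The finished bond has O9-C4 at 1.34 Å at the product end of the path.

There remains the new bond to the proton on O6. The finished bond has H9-O6 of length 1.01 Å at the path's product end. The saddle point shows H9-O6 with a bond order of 0.60 in the transition state and an H9-O6 distance of 1.09 Å in the transition state. The forecast of 1.20 Å for H9-O6 lay 0.11 Å too long. The electronic energies contain no zero-point energy, and a hydrogen moves in this step. A hydrogen bond that is not drawn joins the former H9 to N3 at the end. The drawing leaves out a hydrogen bond from a hydrogen on nitrogen that stays on its atom to an oxygen (two bonds from O6), present at all three points. At the end of this path the pyridine has left the carbon; a shallow tetrahedral adduct on the way is not ruled out at the reference level.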